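`C=[C:9](C)[C:5](=O)[O:8][CH:3]=O`

Take the bonds that have to be made and broken between the labelled atoms C9, C5, C3 and O8 in `C=[C:9](C)[C:5](=O)[O:8][CH:3]=O>>C=[C:9](C)[CH:3]=O.O=[C:5]=[O:8]`. Sorted by what happens to the bonds, this step stands with steps that start from one molecule, from two public data sets, recomputed alike, in which likewise a carbon-carbon bond forms, a carbon-carbon bond breaks, a carbon-oxygen bond breaks and a carbon-oxygen single bond becomes a double bond. The class takes in which changing bonds share an atom and leaves out all else in a structure; in size the members go up to 10 non-hydrogen atoms. What do you have in the one reactant molecule? You have a mixed anhydride, and you can read it along its chain. C9 is an alkene carbon: it bears a methylene end through its double bond, a methyl group, and a single bond to C5. C5 is a carbonyl carbon, with a doubly bonded oxygen as well as its single bonds to C9 and O8. O8 is the bridging oxygen, singly bonded to both C5 and C3. C3 is a formyl carbon, with one hydrogen and a doubly bonded oxygen. Which bonds change? C9-C3 forms, C5-C9 breaks, C3-O8 breaks, and C5-O8 rises to a double bond. At the saddle point the reacting atoms form a ring of four atoms. And what do you find on the product side? There are two molecules now: an aldehyde whose carbonyl carbon C3 is bonded to C9, and carbon dioxide, with C5 doubly bonded to O8 and to the other oxygen. The geometries come from B3LYP-D3(BJ)/def2-SVP; the barriers, electronic energies in the gas phase, count from the minimum at the reactant end of the path. The barrier of this step: 64.0 kcal/mol at M06-2X/def2-TZVP; 61.9 kcal/mol at ωB97M-V/def2-TZVP; the move, -2.1 kcal/mol. Eight of ten of the 107 steps of its class computed alike show a move between -2.2 kcal/mol and 0.0 kcal/mol, with a median of -1.2 kcal/mol: this step lies inside that span. The barrier at ωB97M-V/def2-TZVP of a next step computed alike is estimated by its barrier at M06-2X/def2-TZVP with the class's median added, give or take 1.2 kcal/mol: the sum lay that near in eight of ten or more of the steps counted. Taken as it is, this step's barrier at M06-2X/def2-TZVP misses the one at ωB97M-V/def2-TZVP by 2.1 kcal/mol; once the median is added the distance is 0.9 kcal/mol (the sum: 62.8 kcal/mol): within the allowance. This step belongs to the 107 steps counted.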